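`N/C=C(\O)N[CH:1]=[O:4].[H][H]`

Notes to self. C1 is a formyl carbon: it holds O4 by a double bond, carries one hydrogen and is bonded to a nitrogen that has one hydrogen of its own. The reaction as drawn: `N/C=C(\O)N[CH:1]=[O:4].[H][H]>>N/C=C(\O)N[CH2:1][OH:4]`. A carbon-hydrogen bond forms, a hydrogen-oxygen bond forms, a hydrogen-hydrogen bond breaks and a carbon-oxygen double bond becomes a single bond: this pattern the step shares with the other members of its class, steps that start from two molecules, all from a public data set, all recomputed at one level. The sorting looks at the changing bonds and at which of them share an atom, at nothing beyond in the molecules; the members hold up to 9 non-hydrogen atoms. The organic partner, `N/C=C(\O)N[CH:1]=[O:4]`, is an open chain of seven non-hydrogen atoms. The nitrogen on C1 is bonded to a carbon with a hydroxyl group, and that carbon is double-bonded to a carbon with one hydrogen and an amino group. The hydroxyl oxygen carries no label and is a different atom from O4, whose only neighbour as drawn is C1. The other partner, `[H][H]`, is dihydrogen: Ha and Hb, joined by a single bond. Every species here is neutral as drawn. Ha-Hb breaks, and both new bonds to hydrogen draw on that one molecule. C1-Hb forms at the carbon end of the formyl group, O4-Ha forms at the oxygen end, and C1-O4 drops to a single bond. At the saddle point, C1, O4, Ha and Hb form a ring of four atoms. In the product, `N/C=C(\O)N[CH2:1][OH:4]`, C1 bears two hydrogens, the nitrogen and O4, and O4 is now a hydroxyl oxygen. Both barriers count from the separated molecules, at B3LYP-D3(BJ)/def2-SVP, with geometries and harmonic frequencies of that level, as ideal gases at 298.15 K and 1 atm each; in this class two molecules meet at the saddle point. Zero-point energy, thermal enthalpy and entropy all change on the way up; the first two changes, and minus the temperature times the third, make the electronic barrier a free energy of activation. This step's barrier goes from 69.4 kcal/mol in electronic energy to 76.6 kcal/mol in free energy: by +7.2 kcal/mol. By itself the entropy term is +7.7 kcal/mol: two molecules that moved freely are one unit at the saddle point, and that motion is now vibration. Four in five of 44 counted steps of the class show a correction from +8.0 kcal/mol to +10.2 kcal/mol, median +8.9 kcal/mol; this step's correction lies under that range. Adding 8.9 kcal/mol to the electronic barrier of each of these steps gave the one in free energy to within 1.3 kcal/mol in at least four cases in five: the margin to keep. On this step the rule predicts 78.3 kcal/mol, the calculation finds 76.6 kcal/mol, 1.7 kcal/mol away, outside the margin.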